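`O=C(c1cc(c([c:2]c1O)OC[CH:1]=[CH2:8])Sc1cc(Cl)cc(Cl)c1)N1Cc2c(cccc2)C1`

Notes on this step, bonds to make and break: C1-C2 and C8-C1, both read off `O=C(c1cc(c([c:2]c1O)OC[CH:1]=[CH2:8])Sc1cc(Cl)cc(Cl)c1)N1Cc2c(cccc2)C1>>c1(cc(Cl)cc(Cl)c1)Sc1c2OC[C@H:1]([c:2]2c(O)c(C(=O)N2Cc3ccccc3C2)c1)[CH2:8]`. C1-C2 forms. No bond is drawn breaking. C8-C1 falls to a single bond, and the open valence moves from C2 onto C8, now a methylene carbon.

The drawing shows a five-membered ring closure by an aryl radical onto an allyl group.

What sits around the reacting atoms? C2 is the ring carbon drawn without a hydrogen. One of its ring neighbours bears the hydroxyl group and the other bears the allyl oxygen, so C2 and C1 are linked through that ring carbon, the oxygen and a methylene group. C1 is the inner carbon of the double bond, C8 the terminal one. The sulfur with its dichlorophenyl ring stands on the carbon next to the allyl oxygen, and the amide stands next to the hydroxyl carbon. In the product C1 is a stereocentre carrying one hydrogen, C8 and the ring methylene.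

Open questions: how close are C1 and C2 in the transition state? What has happened to the double bond there? How high is the climb, and where does the step finish?

The transition state has C1-C2 at 2.36 Å in the transition structure, with C8-C1 at 1.34 Å at the saddle point. For scale on the double bond, the neighbouring structures carry a C8-C1 distance of 1.32 Å at the path's reactant end and a C8-C1 distance of 1.48 Å in the path's last minimum. The new bond itself shows a C1-C2 length of 1.52 Å at the end of the path.

Now the energies: gas-phase free energy (low modes after Grimme, 1 atm and 298 K) is meant, measured from the minimum on the reactant side. The source of the structures and energies is OrbMol v2, which is a neural network potential. The climb comes out as a 2.2 kcal/mol barrier. The step finishes with a reaction energy of -35.8 kcal/mol, between the two end minima. The barrier is that of one starting conformer. The potential aims to copy ωB97M-V in def2-TZVPD.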